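`CC(=O)/[CH:8]=[N+:5](/C)[O-:4].C[C:7]([N+](=O)[O-])=[CH2:3]>>CC(=O)[C@@H:8]1[N:5](C)[O:4][CH2:3][C@:7]1(C)[N+](=O)[O-]`

`C/[CH:8]=[N+:5](/C)[O-:4].C[C:7]([N+](=O)[O-])=[CH2:3]>>C[C@H:8]1[N:5](C)[O:4][CH2:3][C@@:7]1(C)[N+](=O)[O-]`

One class holds both reactions shown: taken from left to right as drawn, either one is a 1,3-dipolar cycloaddition of a nitrone to an alkene.

One group distinguishes the two structures: C8 of the nitrone bears an acetyl group in the acetyl member and a methyl group in the methyl member. The left-hand side of each reaction holds two separate molecules. One is the nitrone, with the atoms O4, N5 and C8 in a chain; the other is an alkene whose C7 bears a nitro group and a methyl group and whose other end is the methylene carbon C3. The right-hand side of each reaction holds one molecule, built on a five-membered ring of C8, N5, O4, C3 and C7. Two bonds stand on the right-hand side that are absent on the left-hand side: C8-C7 and O4-C3 are new. The double bond C8-N5 drops to a single bond. The double bond C7-C3 drops to a single bond as well. The positive charge drawn on N5 and the negative charge drawn on O4 are gone from the right-hand side. On the left-hand side, the changed group is attached directly to C8, an atom whose bonds change. On the right-hand side it is attached to the same atom, now a ring carbon bonded to N5 and C7.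

A reaction energy is, for both members, the difference between the separate, relaxed molecules of the two sides, left-hand side subtracted from right-hand side; lower means further towards the negative; at 1.0 kcal/mol or less apart, two reaction energies are too close to call; what is compared throughout is the reaction energy at B3LYP-D3(BJ)/def2-SVP in the gas phase; the same structures, optimised at B3LYP-D3(BJ)/def2-SVP, are used for both kinds of energy, and the harmonic frequencies come from that level; zero-point correction means adding, for each molecule, the energy that its harmonic vibrations keep at absolute zero.

The acetyl member's reaction energy in electronic energy amounts to -24.4 kcal/mol, the methyl member's to -27.7 kcal/mol: a difference of 3.3 kcal/mol, and the methyl member lies lower.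

In the zero-point-corrected energy the reaction energy of the acetyl member is -21.0 kcal/mol and that of the methyl member -23.1 kcal/mol; the difference comes to 2.1 kcal/mol, and the lower value belongs to the methyl member.

The difference, the methyl member's reaction energy less the acetyl member's, is what a formal exchange would cost or give: the methyl member's reaction forwards together with the acetyl member's backwards.

From electronic energy to the zero-point-corrected energy, +3.4 kcal/mol is the shift of the acetyl member's reaction energy and +4.6 kcal/mol that of the methyl member's: the difference goes from -3.3 kcal/mol to -2.1 kcal/mol, a change of 1.2 kcal/mol.

For 286 pairs from 353 reactions of the class, 0.2 kcal/mol is the median size of a difference's change, 4.3 kcal/mol that of a reaction energy's shift; in eight pairs out of ten the change is 0.5 kcal/mol or less; ranking is possible in electronic energy for 195 pairs: in the zero-point-corrected energy the ranking comes out the same in 190, opposite in none, too close to call in 5; that count includes this pair.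

If the pair is a new one of this class, take the difference as it stands in electronic energy and use that value in the zero-point-corrected energy: eight pairs out of ten stay within 0.5 kcal/mol; the ranking is kept in 190 of 195 ranked pairs; the 0.2 kcal/mol of a difference compares with 4.3 kcal/mol for a reaction energy on its own: at least double; the accuracy of the harmonic treatment is not what these counts test.

In this pair the difference changes by 1.2 kcal/mol, outside the rule's 0.5 kcal/mol; in electronic energy as in the zero-point-corrected energy, the lower reaction energy belongs to the methyl member.

How often such an estimate holds was counted on some computed cases of the class; for further cases it may hold less often.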